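`CC(=O)O[C:8]1=[C:5](C)[CH2:1][O:2][C:3](=O)[CH2:4]1>>CC(=O)O[C:8]([C:5](C)=[CH2:1])=[CH2:4].O=[C:3]=[O:2]`

`C[C:5]1=[C:8](OC(F)(F)F)[CH2:4][C:3](=O)[O:2][CH2:1]1>>C[C:5]([C:8](OC(F)(F)F)=[CH2:4])=[CH2:1].O=[C:3]=[O:2]`

Taken from left to right as drawn, the one reaction is a retro-hetero-Diels-Alder loss of carbon dioxide from a 3,6-dihydro-2-pyranone to a diene and so is the other.

Same in both: a six-membered ring of C1, O2, C3, C4, C8 and C5, with a carbonyl oxygen on C3 and a methyl group on C5. That ring molecule is the whole left-hand side, for the acetoxy member and for the trifluoromethoxy member alike. Each right-hand side has two molecules: carbon dioxide, made up of C3, O2 and the carbonyl oxygen, and an open-chain diene with C4, C8, C5 and C1 in a row. Gone from the ring: C4-C3 breaks and C1-O2 breaks. No bond appears between atoms that were apart on the left. The other changes sit between atoms already bonded: C4-C8 rises to a double bond, C5-C1 rises to a double bond, C8-C5 drops to a single bond, and O2-C3 rises to a double bond. The one group that differs is the group on C8: acetoxy in the acetoxy member, trifluoromethoxy in the trifluoromethoxy member. It is bonded through its oxygen to C8 on both sides. That puts it directly on an atom whose bonds change, and C8 stands next to C4, one end of the broken C4-C3. On the right-hand side, C8 is an inner carbon of the diene.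

Both reaction energies are defined alike: the difference between the separate, relaxed molecules of the two sides, with the left-hand side subtracted; at neither level is a structure relaxed again: reactants and products stand as optimised at B3LYP-D3(BJ)/def2-SVP; two reaction energies within 1.0 kcal/mol of each other are too close to call; otherwise the more negative one is named as the lower; gas phase and electronic energy are common to the four reaction energies.

At M06-2X/def2-TZVP, 2.8 kcal/mol is computed as the reaction energy of the acetoxy member, 1.4 kcal/mol as that of the trifluoromethoxy member; the trifluoromethoxy member's reaction energy is the lower of the two, by 1.4 kcal/mol.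

The acetoxy member has a reaction energy of 2.9 kcal/mol at ωB97M-V/def2-TZVP, the trifluoromethoxy member one of 1.6 kcal/mol; the two differ by 1.3 kcal/mol, with the trifluoromethoxy member the lower.

On paper, the trifluoromethoxy member's reaction forwards and the acetoxy member's backwards add up to an exchange, whose energy is the trifluoromethoxy member's reaction energy less the acetoxy member's.

The step from M06-2X/def2-TZVP to ωB97M-V/def2-TZVP changes the reaction energy of the acetoxy member by +0.1 kcal/mol and that of the trifluoromethoxy member by +0.2 kcal/mol; that takes the difference from -1.4 kcal/mol to -1.3 kcal/mol: a change of 0.1 kcal/mol.

In this class, where 387 pairs of 306 reactions are counted, the median shift of a reaction energy is 0.3 kcal/mol in size, the median change of a difference 0.3 kcal/mol; eight in ten differences change by 0.6 kcal/mol or less; for the 272 pairs that can be ranked at M06-2X/def2-TZVP, the ranking at ωB97M-V/def2-TZVP is the same in 255, reversed in none and too close to call in 17; this pair is part of that count.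

For one more pair from the class, the difference at ωB97M-V/def2-TZVP can be put equal to the one at M06-2X/def2-TZVP, a rule that is off by 0.6 kcal/mol or less eight times out of ten; the lower member stays the lower in 255 of 272 pairs that can be ranked; for a single reaction energy the median shift, 0.3 kcal/mol, is not above the 0.3 kcal/mol by which a difference changes; the counts compare one setting with the other and give no verdict on either level.

Carried over unchanged, this pair's difference would be off by 0.1 kcal/mol, within the 0.6 kcal/mol allowed; the trifluoromethoxy member stays the lower member, at M06-2X/def2-TZVP and at ωB97M-V/def2-TZVP.

How often such an estimate holds was counted on some computed cases of the class; for further cases it may hold less often.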